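Look at the left side of `C/[N:9]=[C:5](\C)[O:6][c:8]1cccc(Cl)c1>>C[N:9]([C:5](C)=[O:6])[c:8]1cccc(Cl)c1`. C5 carries a methyl group and sits between O6 and N9. N9 carries a second methyl group. O6 links C5 to C8, a carbon of a benzene ring, and a chlorine stands meta to C8.

What must change? C8-N9 forms and C8-O6 breaks. O6-C5 rises to a double bond and C5-N9 drops to a single bond. As drawn, from left to right, this step is a Chapman rearrangement.

What would you expect this to cost? The forecaster pictured the nitrogen lone pair attacking C8 in one intramolecular step. It reasoned that the aryl ring would have to accept negative charge. It thought that the atoms around C5 would be pulled into an unnatural geometry. It expected the meta chlorine and both methyl groups to change the barrier only slightly. It argued that the carbon-oxygen double bond and the tertiary amide of the product should make the step strongly favourable.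

So how high is the climb? The level is ωB97M-V/def2-TZVP//B3LYP-D3(BJ)/def2-SVP in the gas phase and the energies are given in electronic energy, unless something else is named; a barrier is counted from the reactant at its lowest located minimum. For this saddle point the calculation gives a 39.7 kcal/mol barrier in electronic energy above the reactant at its lowest located minimum at ωB97M-V/def2-TZVP//B3LYP-D3(BJ)/def2-SVP in the gas phase. The blind forecast of 38.0 kcal/mol for the barrier in electronic energy above the reactant at its lowest located minimum at ωB97M-V/def2-TZVP//B3LYP-D3(BJ)/def2-SVP in the gas phase came out 1.7 kcal/mol too low, which counts as a hit.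

Now change the kind of energy. Zero-point energy is the energy that the vibrations of a molecule keep in their lowest state. With that term you arrive at a 38.2 kcal/mol barrier in electronic energy with zero-point energy above the reactant at its lowest located minimum at ωB97M-V/def2-TZVP//B3LYP-D3(BJ)/def2-SVP in the gas phase. Enthalpy is the next kind, and there you find a 38.1 kcal/mol barrier in enthalpy above the reactant at its lowest located minimum at ωB97M-V/def2-TZVP//B3LYP-D3(BJ)/def2-SVP in the gas phase. Free energy brings a 39.0 kcal/mol barrier in free energy (harmonic, 1 atm) above the reactant at its lowest located minimum at ωB97M-V/def2-TZVP//B3LYP-D3(BJ)/def2-SVP in the gas phase. And the treatment of the low modes? It brings a 38.5 kcal/mol barrier in free energy (low modes after Grimme, 1 atm) above the reactant at its lowest located minimum at ωB97M-V/def2-TZVP//B3LYP-D3(BJ)/def2-SVP in the gas phase. The standard state comes last, with a 39.0 kcal/mol barrier in free energy (harmonic, 1 M) above the reactant at its lowest located minimum at ωB97M-V/def2-TZVP//B3LYP-D3(BJ)/def2-SVP in the gas phase and a 38.5 kcal/mol barrier in free energy (low modes after Grimme, 1 M) above the reactant at its lowest located minimum at ωB97M-V/def2-TZVP//B3LYP-D3(BJ)/def2-SVP in the gas phase.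

What if you keep the geometries and change the method? On the geometries optimised at B3LYP-D3(BJ)/def2-SVP, the saddle point's and those of the minima on both sides, the barrier in electronic energy above the reactant at its lowest located minimum in the gas phase comes to 39.7 kcal/mol at B3LYP-D3(BJ)/def2-SVP, 40.2 kcal/mol at B3LYP/6-31G(d), 40.0 kcal/mol at B3LYP-D3(BJ)/6-31G(d), 39.9 kcal/mol at ωB97X-D/def2-SVP and 39.7 kcal/mol at ωB97M-V/def2-TZVP. Take the comparisons one at a time. To begin with, set against B3LYP-D3(BJ)/def2-SVP, B3LYP/6-31G(d)//B3LYP-D3(BJ)/def2-SVP moves the barrier, counted from the reactant at its lowest located minimum, by 0.5 kcal/mol, which counts as about the same, both in electronic energy in the gas phase. Next, set against B3LYP-D3(BJ)/def2-SVP, B3LYP-D3(BJ)/6-31G(d)//B3LYP-D3(BJ)/def2-SVP moves the barrier, counted from the reactant at its lowest located minimum, by 0.3 kcal/mol, which counts as about the same, both in electronic energy in the gas phase. And for the remaining functional, set against B3LYP-D3(BJ)/def2-SVP, ωB97X-D/def2-SVP//B3LYP-D3(BJ)/def2-SVP moves the barrier, counted from the reactant at its lowest located minimum, by 0.2 kcal/mol, which counts as about the same, both in electronic energy in the gas phase.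

Where does the step lead? The path has a reaction energy in electronic energy between the minima at the two ends of the path at ωB97M-V/def2-TZVP//B3LYP-D3(BJ)/def2-SVP in the gas phase that comes to -17.7 kcal/mol. It also has a reaction energy in electronic energy between the minima at the two ends of the path at B3LYP-D3(BJ)/def2-SVP in the gas phase that comes to -18.9 kcal/mol. The two sides have a reaction energy in electronic energy between the separate, relaxed molecules of the two sides at ωB97M-V/def2-TZVP//B3LYP-D3(BJ)/def2-SVP in the gas phase that comes to -19.6 kcal/mol. The blind forecast of -17.0 kcal/mol for the reaction energy in electronic energy between the separate, relaxed molecules of the two sides at ωB97M-V/def2-TZVP//B3LYP-D3(BJ)/def2-SVP in the gas phase came out 2.6 kcal/mol too high.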